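What could the forecaster see, and what not? It saw the two reactants, `CC(=O)[N:8]=[C:5]=O` and `O=[CH2:9]`, the product `CC(=O)[NH:8][C:5](=O)[CH:9]=O`, and the list of bonds that change. It saw no number of the calculation.

What do the drawn structures demand? C5-C9 forms and N8-H9 forms, while C9-H9 breaks. N8-C5 drops to a single bond. The four reacting atoms C5, C9, H9 and N8 make up a ring of four atoms at the saddle point, and the product side is one molecule.

How did the forecaster come to a barrier? The forecaster reasoned that the acetyl group on N8 would sharpen C5 for attack, but that the same group would leave N8 a poorer taker of H9. It thought that the formyl carbon would be a poor attacker, and that C9 could reach for C5 only as H9 departs. The forecaster argued that giving up a strong carbon-hydrogen bond inside a ring of four atoms should be the hardest part of the step. A raised barrier was therefore expected, although the forecaster judged that the reaction as a whole would release energy.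

How did it come to the geometry? The forecaster pictured the making of the carbon-carbon bond and the shift of the hydrogen as coupled. It expected C5-C9 to be partly made and C9-H9 to be stretched at the transition state. The forecaster thought that the release of energy would pull the transition state toward the reactants, but that the reluctance of C9-H9 would offset this. Its guess for the position was therefore central.

What does the saddle point look like? The calculation gives 2.07 Å for C5-C9 and 1.32 Å for N8-H9 and 1.45 Å for C9-H9 at the transition state.

How far has each bond changed there? A word on terms: bond orders are Wiberg bond orders in the IAO basis and charges are IAO charges, at B3LYP-D3(BJ)/def2-SVP on the data set's geometries. On the breaking bond: C9-H9 has made 64% of its change in bond order at the transition state. On the two forming bonds: C5-C9 has made 35% of its change in bond order, and N8-H9 has made 42% of its change in bond order. Over all three, the three forming and breaking bonds have made 47% of their change in bond order on average. The calculation also gives a bond order of 1.45 for N8-C5 and a synchronicity of 0.82 at the transition state.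

How high is the barrier? The convention comes beforehand: unless something else is named, an energy here is an electronic energy at B3LYP-D3/TZVP in the gas phase, and a barrier is counted from the separate reactants, each as the data set optimised it on its own. The RGD1 data set gives the energies, at B3LYP-D3/TZVP; ours, on the set's geometries, are the bond orders and charges, at B3LYP-D3(BJ)/def2-SVP; the set assigned the saddle point to this reaction with a trained classifier, and it reports no path followed from it at a DFT level. The calculation gives a 70.1 kcal/mol barrier in electronic energy at B3LYP-D3/TZVP in the gas phase (above the separate reactants, each as the data set optimised it on its own). For the two sides it gives a reaction energy of -20.5 kcal/mol in electronic energy at B3LYP-D3/TZVP in the gas phase (between the molecules of the two sides, each as the data set optimised it on its own). The way back has a 90.7 kcal/mol reverse barrier in electronic energy at B3LYP-D3/TZVP in the gas phase (above the product as the data set optimised it on its own).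

What became of each item? On the carbon-carbon distance: the blind forecast of 2.05 Å for C5-C9 at the transition state was 0.02 Å too short, which counts as a hit. On the carbon-hydrogen distance: the forecast of 1.38 Å for C9-H9 was 0.07 Å too short, which counts as a hit. On the position of the saddle point: the blind forecast that the transition state would be central holds: the saddle point is central. On the barrier: the blind forecast of 44.0 kcal/mol for the barrier in electronic energy at B3LYP-D3/TZVP in the gas phase (above the separate reactants, each as the data set optimised it on its own) was 26.1 kcal/mol too low.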